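`FC(F)[C:7]#[N+:4][S-:9].C/[N:2]=[CH:5]/CC(F)F`

Two bonds have to be made in this step: C7-C5 and S9-N2. C7 and S9 belong to one partner, C5 and N2 to the other, and no bond is drawn as breaking. The reaction as drawn is `FC(F)[C:7]#[N+:4][S-:9].C/[N:2]=[CH:5]/CC(F)F>>C[N:2]1[S:9][N:4]=[C:7](C(F)F)[C@H:5]1CC(F)F`. As drawn, from left to right, this step is a 1,3-dipolar cycloaddition of a nitrile sulfide to an imine. This way round is computed here as a rival to the other one; whether partners of these two kinds take it in an experiment is not said here.

In the partner on the left, `FC(F)[C:7]#[N+:4][S-:9]`, C7 carries the difluoromethyl group and is joined by a triple bond to N4, which bears a formal positive charge; S9, at the end of the chain, bears a formal negative charge. In the partner on the right, `C/[N:2]=[CH:5]/CC(F)F`, N2 carries a methyl group and is joined by a double bond to C5, which carries one hydrogen and a difluoroethyl group. In the drawn product, C5-N2 drops to a single bond, C7-N4 stands as a double bond and both formal charges are gone. C5 is a stereocentre there, bearing hydrogen, N2, C7 and the difluoroethyl group. The ring of the product has five members: one sulfur, two nitrogens and two carbons.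

What the drawing leaves open is the position of the transition state, its height, and how far the forming bonds have come there. Energies and bond orders need a convention. The level is B3LYP-D3(BJ)/def2-SVP in the gas phase and the energies are given in electronic energy, unless something else is named; a barrier is counted from the complex of the two partners. By bond order is meant the Wiberg bond order in the IAO basis.

Where does the transition state lie? The transition state comes at 36% of the stretch of the path in which the bonds change. The atoms to read there are C7 and C5, and S9 and N2. At 36% of the stretch of the path in which the bonds change the electronic energy at B3LYP-D3(BJ)/def2-SVP in the gas phase is 14.2 kcal/mol above the complex of the two partners, with C7-C5 at 2.10 Å (bond order 0.35), S9-N2 at 2.65 Å (0.27).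

How high is the barrier? The step has a barrier of 14.2 kcal/mol in electronic energy above the complex of the two partners at B3LYP-D3(BJ)/def2-SVP in the gas phase, beside a barrier of 17.5 kcal/mol in electronic energy above the complex of the two partners at ωB97M-V/def2-TZVP//B3LYP-D3(BJ)/def2-SVP in the gas phase.

By bond order, how far have the forming bonds come at the transition state? The two forming bonds have made 33% of their change in bond order at the transition state, on average: by that measure (under 40% early, over 60% late) it is early; where it lies on the way, in per cent of the stretch, is another measure. The path runs in one stage.

Then the same atoms are read once more, C7 with C5 and S9 with N2. At 96% of the stretch of the path in which the bonds change the electronic energy at B3LYP-D3(BJ)/def2-SVP in the gas phase is 17.8 kcal/mol below the complex of the two partners, with C7-C5 at 1.54 Å (bond order 0.95), S9-N2 at 2.04 Å (0.83). At 96% of that stretch the path is not yet at its end: the energy there lies 9.6 kcal/mol above the minimum at the product end of the path. The calculation gives a reaction energy of -27.4 kcal/mol in electronic energy between the minima at the two ends of the path at B3LYP-D3(BJ)/def2-SVP in the gas phase. With the geometries unchanged, a better level, ωB97M-V/def2-TZVP, gives this step a reaction energy of -39.3 kcal/mol.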